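In the reaction as drawn, `CO[C:8](=[O:1])[CH-:7][N+:4]#[C:2]c1ccc(Cl)cc1>>CO[c:8]1[o:1][c:2](-c2ccc(Cl)cc2)[n:4][cH:7]1`, a methoxy group sits on C8, the carbon of the ester group, and a para-chlorophenyl ring sits on C2, the carbon at one end of the nitrile unit. The step drawn here, read from left to right, is a ring closure of a C-acyl nitrile ylide to an oxazole. On the left stands `CO[C:8](=[O:1])[CH-:7][N+:4]#[C:2]c1ccc(Cl)cc1`, an open chain of five atoms in the sequence O1, C8, C7, N4, C2, with the methoxy group and the aryl ring as its branches. C7 carries one hydrogen and the formal negative charge, and N4 carries the formal positive charge. C8 and O1 share a double bond, and N4 and C2 share a triple bond. On the right stands `CO[c:8]1[cH:7][n:4][c:2](-c2ccc(Cl)cc2)[o:1]1`, a neutral oxazole, whose five-membered ring is built from these same five atoms. The one new bond is C2-O1, which joins the carbonyl oxygen of the ester group to the carbon that bears the aryl ring. No bond between two atoms is gone; the remaining changes in the drawing are changes of bond order. C8-O1 drops to a single bond, C7-C8 rises to a double bond, and C2-N4 goes from a triple bond to a double bond in the Kekulé form of the ring. Both formal charges are absent from the product. The class is one in which one molecule becomes another; each reaction energy is the difference between the reactant and the product, each at its lowest located minimum: what the product side has, less what the reactant side has; the geometries, the harmonic frequencies and the energies all come from one level, B3LYP-D3(BJ)/def2-SVP in the gas phase; 298.15 K, every species an ideal gas at 1 atm; the entropy term means minus the temperature times the entropy of the product side less that of the reactant side, so lost entropy shows as a plus. The correction of this step is +5.3 kcal/mol: its reaction energy is -25.1 kcal/mol in electronic energy and -19.8 kcal/mol in free energy. Zero-point energy and thermal enthalpy give +1.3 kcal/mol of the correction, the entropy term +4.0 kcal/mol. Over all 17,607 computed steps in which one molecule becomes another, whatever their class, none larger than 26 non-hydrogen atoms, the median correction is +0.1 kcal/mol, four in five from -1.6 kcal/mol to +3.1 kcal/mol; where no class is known, the rule by the count of molecules adds nothing to the electronic reaction energy; keep a margin of 3.0 kcal/mol. Counting this class alone, 54 steps give a median correction of +4.0 kcal/mol, four in five between +2.9 kcal/mol and +4.7 kcal/mol; this step's own correction lies over that range. Knowing the class sharpens the estimate: add 4.0 kcal/mol to the electronic reaction energy of a further step to reach the one in free energy, margin 1.1 kcal/mol (how far that range reaches from its median: at least four in five of the counted steps stay within that margin); what the margin covers is the correction's spread, not the error of a reaction energy. On this step the rule by the count of molecules adds nothing: -25.1 kcal/mol against -19.8 kcal/mol computed, 5.3 kcal/mol apart, outside the count's margin of 3.0 kcal/mol. The class's rule on this step: -25.1 kcal/mol plus 4.0 kcal/mol gives -21.1 kcal/mol, which lies 1.3 kcal/mol from the computed -19.8 kcal/mol, outside the class's margin of 1.1 kcal/mol; on this step the class's rule is the closer of the two. This step's electronic reaction energy is better taken from ωB97M-V/def2-TZVP, which on the same geometries gives -32.9 kcal/mol.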